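On seeing `C[S:6]CC1CCC1.COC(=O)[CH2:5][Br:4]>>COC(=O)[CH2:5][S@@+:6](C)CC1CCC1.[Br-:4]`, the forecaster thought that the sulfur would be soft and well suited to a soft carbon-bromine bond.

As drawn, from left to right, this step is a bimolecular alkylation of a sulfide by an alkyl halide to a sulfonium salt.

Partner A is `C[S:6]CC1CCC1`, which bears S6, and partner B is `COC(=O)[CH2:5][Br:4]`, which bears Br4 and C5. In partner A, S6 carries a methyl group and a cyclobutylmethyl group. The ring of that group has four carbon atoms. In partner B, C5 is a methylene carbon that stands between Br4 and the carbonyl carbon of a methyl ester. On the product side, S6 bears three carbon groups and a formal positive charge, and the bromine has left as a bromide anion. S6-C5 forms and C5-Br4 breaks in the same step.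

The forecaster reasoned that the ester carbonyl beside C5 would speed the displacement at that carbon. It argued that the carbonyl pi system should ease the charge building there. The forecaster judged that the two groups on S6 would hinder the approach very little. It thought the cyclobutane ring too remote to have much influence.

The forecaster reasoned that charge separation would be created on the way to the transition state. It assumed that the polar medium would stabilise that separation. The barrier above the encounter complex should therefore lie in the range usual for a sulfide and an activated alkyl bromide.

The forecaster pictured a neutral sulfur that must push in some way before its new bond is strongly formed. It concluded that the transition state should sit near the midpoint of the path. It expected C5-Br4 to be stretched beyond its normal value and S6-C5 to be still open beyond its value in the sulfonium product, with S6-C5 the shorter of the two.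

What does the path look like? The path has a single stage. Its saddle point has a single imaginary frequency of 393i cm-1 and an angle S6-C5-Br4 of 174° at the transition state.

The forming bond is the next question. The optimised structure has an S6-C5 distance of 2.45 Å at the transition state. The forecast of 2.35 Å for S6-C5 was 0.10 Å too short, which counts as a hit. The new bond settles at an S6-C5 distance of 1.83 Å at the product end of the path.

Now the bond to bromine. The calculation places it at a C5-Br4 distance of 1.98 Å at the reactant end of the path and then at a C5-Br4 distance of 2.49 Å at the transition state. The forecast of 2.45 Å for C5-Br4 was 0.04 Å too short, which counts as a hit.

Distances need a companion measure. By bond order is meant the Wiberg bond order in the IAO basis, by charge the IAO charge, at B3LYP-D3(BJ)/ma-def2-SVP (with p functions on hydrogen). How far have the two bonds come at the saddle point? The calculation has S6-C5 with a bond order of 0.39 at the transition state and C5-Br4 with a bond order of 0.45. S6-C5 has made 40% of its change in bond order, and C5-Br4 has made 53% of its change in bond order. The two forming and breaking bonds have made 47% of their change in bond order on average. The same structure carries a synchronicity of 0.86 at the transition state. The motion across the saddle point can be split as well: S6-C5 makes up 52% of the stretching of the two forming and breaking bonds in the imaginary mode, and C5-Br4 makes up 48% of the stretching of the two forming and breaking bonds in the imaginary mode. Now the place of the saddle point on the path. The blind forecast that the transition state would be central holds: the transition state is central.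

How much electron charge has crossed between the two molecules? Partner A has given up 0.41 e of charge at the transition state, and partner B has taken up 0.41 e of charge at the transition state.

How do the orbitals of the two partners line up? The calculation places the HOMO of partner A at -6.2 eV at B3LYP-D3(BJ)/ma-def2-SVP (with p functions on hydrogen) and the LUMO of partner A at 0.3 eV at B3LYP-D3(BJ)/ma-def2-SVP (with p functions on hydrogen). Partner B has the HOMO of partner B at -8.0 eV at B3LYP-D3(BJ)/ma-def2-SVP (with p functions on hydrogen) and the LUMO of partner B at -1.7 eV at B3LYP-D3(BJ)/ma-def2-SVP (with p functions on hydrogen). The gap from the HOMO of partner B to the LUMO of partner A at B3LYP-D3(BJ)/ma-def2-SVP (with p functions on hydrogen), 8.2 eV, is larger than the gap from the HOMO of partner A to the LUMO of partner B at B3LYP-D3(BJ)/ma-def2-SVP (with p functions on hydrogen), 4.5 eV.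

Energies come next, and their terms need fixing. The level is ωB97M-V/def2-TZVP//B3LYP-D3(BJ)/ma-def2-SVP (with p functions on hydrogen) in a conductor-like polarizable continuum model of acetonitrile and the energies are given in electronic energy with zero-point energy, unless something else is named; a barrier is counted from the complex of the two partners; the geometries were optimised in that medium too.

What does it cost each partner to take on its shape at the saddle point? The electronic distortion energy of partner A at B3LYP-D3(BJ)/ma-def2-SVP (with p functions on hydrogen) in a conductor-like polarizable continuum model of acetonitrile, 0.5 kcal/mol, is smaller than that of partner B, 23.1 kcal/mol. Set against those costs stands an electronic interaction energy of -17.2 kcal/mol between the two distorted partners at the transition state at B3LYP-D3(BJ)/ma-def2-SVP (with p functions on hydrogen) in a conductor-like polarizable continuum model of acetonitrile.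

How do the two ends of the step compare? The computed path has a reaction energy of -6.1 kcal/mol in electronic energy with zero-point energy between the minima at the two ends of the path at ωB97M-V/def2-TZVP//B3LYP-D3(BJ)/ma-def2-SVP (with p functions on hydrogen) in a conductor-like polarizable continuum model of acetonitrile.

The last question is the height of the climb, which comes in two counts. One count is a 6.3 kcal/mol barrier in electronic energy above the separated molecules at B3LYP-D3(BJ)/ma-def2-SVP (with p functions on hydrogen) in a conductor-like polarizable continuum model of acetonitrile. The other is an 18.2 kcal/mol barrier in electronic energy with zero-point energy above the complex of the two partners at ωB97M-V/def2-TZVP//B3LYP-D3(BJ)/ma-def2-SVP (with p functions on hydrogen) in a conductor-like polarizable continuum model of acetonitrile. The blind forecast of 17.0 kcal/mol for the barrier in electronic energy with zero-point energy above the complex of the two partners at ωB97M-V/def2-TZVP//B3LYP-D3(BJ)/ma-def2-SVP (with p functions on hydrogen) in a conductor-like polarizable continuum model of acetonitrile was 1.2 kcal/mol too low, which counts as a hit.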